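`O=C1CC[N+:9](=[CH2:4])[N-:2]1.CC(C)(C)[C:6]#[CH:8]`

What does it do to this cycloaddition when the group on C6 is a 4-(trifluoromethyl)phenyl ring in place of a tert-butyl group?

Let us begin with the drawing, before any energy. Here is the tert-butyl member as a reaction: `O=C1CC[N+:9](=[CH2:4])[N-:2]1.CC(C)(C)[C:6]#[CH:8]>>CC(C)(C)[C:6]1=[CH:8][N:2]2C(=O)CC[N:9]2[CH2:4]1`. The ring compound `O=C1CC[N+:9](=[CH2:4])[N-:2]1` carries a methylene carbon, C4, doubly bonded to the positively charged N9, and a negatively charged nitrogen, N2, joined to N9 and to the carbonyl carbon. The alkyne `CC(C)(C)[C:6]#[CH:8]` has its tert-butyl group on C6, while C8 at the other end of the triple bond bears a hydrogen. Two bonds form, C4-C6 and N2-C8, and a new ring closes through them. The second member uses the alkyne `FC(F)(F)c1ccc([C:6]#[CH:8])cc1`, with the 4-(trifluoromethyl)phenyl group on C6 and everything else unchanged. The varied group stands directly on an atom that gains a bond.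

What would one expect from these structures alone? The forecaster reasoned that the aryl ring would be conjugated with the triple bond. Its para trifluoromethyl group should lower the alkyne's empty orbital and strengthen the interaction with the filled orbital of the ring compound. The aryl ring should also spread out charge developing at C6. The forecaster thought that a saturated tert-butyl group could delocalize nothing and would push the orbitals the unhelpful way. That group would also get in the way of the methylene end beside the forming C4-C6 bond. The forecaster concluded that the 4-(trifluoromethyl)phenyl member would have the lower barrier, and it guessed a definite figure for the gap.

Unless the sentence names something else, read every energy as electronic energy at ωB97M-V/def2-TZVP on geometries from B3LYP-D3(BJ)/def2-SVP in the gas phase and every barrier as measured from the separated molecules. The blind forecast that the 4-(trifluoromethyl)phenyl member would have the lower barrier holds: the barrier in electronic energy above the separated molecules at ωB97M-V/def2-TZVP//B3LYP-D3(BJ)/def2-SVP in the gas phase for the tert-butyl member, 11.3 kcal/mol, is higher than that for the 4-(trifluoromethyl)phenyl member, 9.8 kcal/mol. On the size of the gap, the blind forecast of 4.0 kcal/mol for the gap by which the 4-(trifluoromethyl)phenyl member would lie below the other, both barriers taken in electronic energy above the separated molecules at ωB97M-V/def2-TZVP//B3LYP-D3(BJ)/def2-SVP in the gas phase, came out 2.5 kcal/mol too large. Read from one member to the other, the barrier in electronic energy above the separated molecules at ωB97M-V/def2-TZVP//B3LYP-D3(BJ)/def2-SVP in the gas phase of the 4-(trifluoromethyl)phenyl member lies 1.5 kcal/mol below that of the tert-butyl member.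

Now look at each transition state, one bond at a time. The bond orders are of Wiberg's kind, in the IAO basis, at B3LYP-D3(BJ)/def2-SVP. The group sits on C6, and C4-C6 is the bond to ask about. The two members are about the same in the mean share of their change in bond order that the two forming bonds have made and the share of its change in bond order that C4-C6 has made, all at the transition state. The other bond that forms is N2-C8, on the terminal carbon C8. N2-C8 has covered 26% of the way to its product bond order at the transition state of the tert-butyl member, and N2-C8 has covered 31% of the way to its product bond order at the transition state of the 4-(trifluoromethyl)phenyl member. N2-C8 and C4-C6 are about equally far along at the transition state of the 4-(trifluoromethyl)phenyl member. As for the place of the saddle point on the path, the transition state is early in both members.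

How evenly do the two forming bonds change? The synchronicity at the transition state of the tert-butyl member, 0.89, is smaller than that at the transition state of the 4-(trifluoromethyl)phenyl member, 0.95. And where does the step end? The reaction energy in electronic energy between the separate, relaxed molecules of the two sides at ωB97M-V/def2-TZVP//B3LYP-D3(BJ)/def2-SVP in the gas phase for the 4-(trifluoromethyl)phenyl member, -59.7 kcal/mol, is lower than that for the tert-butyl member, -58.1 kcal/mol. Last, the two barriers once more: the barrier in electronic energy above the separated molecules at B3LYP-D3(BJ)/def2-SVP in the gas phase for the 4-(trifluoromethyl)phenyl member, 6.0 kcal/mol, is lower than that for the tert-butyl member, 7.2 kcal/mol.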